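`Fc1ccccc1[C:5]#[N+:4][S-:1].C[C:9]#[C:3]Br>>C[c:9]1[s:1][n:4][c:5](-c2ccccc2F)[c:3]1Br`

`Fc1cc(F)cc([C:5]#[N+:4][S-:1])c1.C[C:9]#[C:3]Br>>C[c:9]1[s:1][n:4][c:5](-c2cc(F)cc(F)c2)[c:3]1Br`

The two reactions shown share their class: either one, taken from left to right as drawn, is a 1,3-dipolar cycloaddition of a nitrile sulfide to an alkyne.

A single group separates the two reactions: the aryl group on C5, which is 2-fluorophenyl in the 2-fluorophenyl member and 3,5-difluorophenyl in the 3,5-difluorophenyl member. In each member the left-hand side holds two molecules. One is the aryl nitrile sulfide, a chain of C5, N4 and S1 with a formal positive charge on N4 and a formal negative charge on S1. The other, identical in both members, is an alkyne with bromine on C3 and a methyl group on C9. The right-hand side holds one molecule, built on a five-membered ring of S1, N4, C5, C3 and C9. Two new bonds close this ring: C5-C3 and S1-C9. C5-N4 and C3-C9, drawn as triple bonds on the left-hand side, stand as double bonds of the ring on the right-hand side, and the formal charges are gone. No pair of atoms bonded on the left-hand side ends up unbonded. On both sides the aryl group is attached directly to C5, an atom whose bonds change. Its fluorine atoms lie further off: the 2-fluorophenyl member carries one on the ring carbon next to the attached carbon, and the 3,5-difluorophenyl member carries two, at positions three and five of the aryl ring, the attached carbon being position one.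

Reaction energies are ranked with their signs, the more negative being the lower, and not ranked at 1.0 kcal/mol or less apart; reactants and products keep the structures optimised at B3LYP-D3(BJ)/def2-SVP, where their harmonic frequencies are computed as well; either member's reaction energy is a difference between the separate, relaxed molecules of the two sides: right-hand side less left-hand side; what is compared throughout is the reaction energy at B3LYP-D3(BJ)/def2-SVP in the gas phase; a molecule's zero-point-corrected energy takes in, beside the electronic energy, the energy that its harmonic vibrations keep at absolute zero. For the reaction energy in electronic energy the calculation returns -81.2 kcal/mol for the 2-fluorophenyl member and -82.9 kcal/mol for the 3,5-difluorophenyl member; the difference comes to 1.7 kcal/mol, and the lower value belongs to the 3,5-difluorophenyl member. In the zero-point-corrected energy the 2-fluorophenyl member shows a reaction energy of -77.9 kcal/mol, the 3,5-difluorophenyl member one of -79.4 kcal/mol: a difference of 1.5 kcal/mol, and the 3,5-difluorophenyl member lies lower. Subtracting the 2-fluorophenyl member's reaction energy from the 3,5-difluorophenyl member's gives the energy of a formal exchange: the 3,5-difluorophenyl member's reaction forwards, the 2-fluorophenyl member's backwards. The step from electronic energy to the zero-point-corrected energy changes the reaction energy of the 2-fluorophenyl member by +3.3 kcal/mol and that of the 3,5-difluorophenyl member by +3.5 kcal/mol; with its sign, the difference is -1.7 kcal/mol before and -1.5 kcal/mol after the change, 0.2 kcal/mol apart. For this class the count runs over 363 pairs, which draw on 281 reactions: by size, reaction energies shift by 4.0 kcal/mol in the median and differences change by 0.1 kcal/mol; eight in ten differences change by no more than 0.3 kcal/mol; for the 186 pairs that can be ranked in electronic energy, the ranking in the zero-point-corrected energy is the same in 178, reversed in none and too close to call in 8; this pair is part of that count. For one more pair from the class, no correction is applied: the difference in electronic energy is taken over in the zero-point-corrected energy, and eight times out of ten that misses by 0.3 kcal/mol or less; the ranking is kept in 178 of 186 ranked pairs; the 0.1 kcal/mol of a difference compares with 4.0 kcal/mol for a reaction energy on its own: at least double; the 0.3 kcal/mol reflects how the differences scatter, not how accurate the harmonic treatment is. Carried over unchanged, this pair's difference would be off by 0.2 kcal/mol, within the 0.3 kcal/mol allowed; in electronic energy as in the zero-point-corrected energy, the lower reaction energy belongs to the 3,5-difluorophenyl member.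

How often such an estimate holds was counted on some computed cases of the class; for further cases it may hold less often.

B3LYP-D3(BJ)/def2-SVP puts the electronic reaction energies too high: on the same geometries ωB97M-V/def2-TZVP gives -89.9 kcal/mol for the 2-fluorophenyl member and -91.0 kcal/mol for the 3,5-difluorophenyl member.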